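`[N-:2]=[N+:8]=[O:3].Brc1ccc(C[C:4]#[CH:9])cc1`

The ring in which the bonds change has five atoms at the saddle point, N2, N8, O3, C9 and C4, and they come from the two molecules of the reaction `[N-:2]=[N+:8]=[O:3].Brc1ccc(C[C:4]#[CH:9])cc1>>Brc1ccc(C[c:4]2[n:2][n:8][o:3][cH:9]2)cc1`. As drawn, from left to right, this step is a 1,3-dipolar cycloaddition of nitrous oxide to an alkyne. Nitrous oxide is a chain of three atoms: N2 at one end carries the formal negative charge, N8 in the centre carries the formal positive charge, and O3 stands at the other end, with N8-N2 and O3-N8 each drawn as a double bond. The alkyne has its triple bond between C4 and C9. C9 is the terminal carbon and bears a hydrogen atom. C4 bears a methylene group, and that methylene group joins a benzene ring with a bromine atom in the para position. Two bonds form: O3-C9 joins the oxygen end of nitrous oxide to the terminal carbon, and N2-C4 joins the nitrogen end to the carbon with the methylene group. In the product, O3-N8, N8-N2 and C9-C4 stand in a new five-membered ring of two carbons, two nitrogens and one oxygen; C9 now bears O3 and a hydrogen atom, and C4 bears N2 and the methylene group. Measured from the separated molecules, the two barriers share one level, B3LYP-D3(BJ)/def2-SVP, which also gave geometries and harmonic frequencies; each gas counts as ideal, 1 atm, 298.15 K; in this class two molecules meet at the saddle point. To the electronic barrier are added the changes in zero-point energy and thermal enthalpy and the entropy term, which is minus the temperature times the change in entropy. On this step a correction of +8.5 kcal/mol links the electronic barrier, 23.6 kcal/mol, to the barrier in free energy, 32.1 kcal/mol. +8.4 kcal/mol is the entropy term by itself: where two molecules moved and turned freely, one unit does so at the saddle point, and the rest has become vibration. A median correction of +11.0 kcal/mol comes from 119 counted steps of the class; the range +10.5 kcal/mol to +12.3 kcal/mol covers four of five; the step told here lies under that range. Once 11.0 kcal/mol was added, the electronic barrier came within the margin, 1.3 kcal/mol, of the barrier in free energy in at least four of five counted steps; estimate a further step likewise. Here: 34.6 kcal/mol by the sum, 32.1 kcal/mol by the calculation: 2.5 kcal/mol apart, outside the margin.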